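In the step `N#C[C@@:4]12[CH:1]=[CH:9][C@@H:10]([CH2:11][CH2:7]1)[C:5]([N+](=O)[O-])=[C:2]2C(F)(F)F>>N#C[c:4]1[cH:1][cH:9][cH:10][c:5]([N+](=O)[O-])[c:2]1C(F)(F)F.[CH2:11]=[CH2:7]`, a cyano group sits on the bridgehead carbon C4 and a hydrogen sits on the other bridgehead carbon, C10. Next to C4 stands C2, which bears a trifluoromethyl group, and next to C10 stands C5, which bears a nitro group. The step drawn here, read from left to right, is a retro-Diels-Alder loss of an alkene from a bicyclooctadiene to an arene. The reactant is a bicyclic molecule with two bridgehead carbons joined by three two-carbon bridges. One bridge is the double bond between C1 and C9, and another is the double bond between C2 and C5. The third bridge is saturated: C7 and C11 are methylene carbons, with C7 bonded to C4 and C11 bonded to C10. C4 has four carbon neighbours, and C4 and C10 are the two stereocentres drawn in the reactant. Two molecules stand on the product side. One is ethene, made up of C7 and C11. The other is an arene with a six-membered carbon ring. In this arene, the substituted carbons C4, C2 and C5 are consecutive ring atoms, and C1, C9 and C10 each bear one hydrogen. C4-C7 and C10-C11 break, and no pair of atoms is newly bonded on the product side. C11-C7 rises to a double bond. C4-C1, C4-C2, C9-C10 and C10-C5 gain double-bond character. C1-C9 and C5-C2, drawn double in the reactant, are bonds of the arene ring on the product side. The comparison is of electronic energies in the gas phase; both levels are run on one set of geometries, from B3LYP-D3(BJ)/def2-SVP; by reaction energy is meant the difference between the separate, relaxed molecules of the two sides. This step's reaction energy is 1.0 kcal/mol at B3LYP-D3(BJ)/def2-SVP and -4.8 kcal/mol at B3LYP-D3(BJ)/def2-TZVP; the shift is -5.8 kcal/mol; the two levels give the reaction energy opposite signs. Among the 149 steps counted for this class, the shift has a median of -6.1 kcal/mol, eight of ten from -6.6 kcal/mol to -5.8 kcal/mol; this step is among those counted and lies at the upper end of that span. With a further step of this class in hand, the estimate of the reaction energy at B3LYP-D3(BJ)/def2-TZVP is the value at B3LYP-D3(BJ)/def2-SVP less 6.1 kcal/mol, with a margin of 0.5 kcal/mol (how far the span above reaches from its median); such a margin covers the move from one level to the other and says nothing of the error left at the second. On this step: 1.0 kcal/mol less 6.1 kcal/mol gives -5.1 kcal/mol, where B3LYP-D3(BJ)/def2-TZVP gives -4.8 kcal/mol; the difference, 0.3 kcal/mol, is inside the margin. This step's reaction energy is better taken from ωB97M-V/def2-TZVP, which on the same geometries gives +6.0 kcal/mol. In electronic energy the step is therefore uphill, not downhill.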